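In the bromoketene `[O:2]=[C:3]=CBr`, C3 is the central ketene carbon: it carries O2 by a double bond and, on its other side, a carbon bearing one bromine and one hydrogen. In the second ketene, `C[C:1](=[C:4]=O)C(C)C`, C1 is the terminal carbon and carries a methyl and an isopropyl group, while C4 is the central carbon with its own oxygen. The new bonds are C1-C3 and C4-O2, and C1-C4 and C3-O2 each drop to a single bond. The drawn product holds a four-membered ring with one ring oxygen. The step drawn here, read from left to right, is a [2+2] cycloaddition of two ketenes to a 4-alkylidene beta-lactone (the diketene type).

From the structures one would expect the polarity of the pair to be well matched. The forecaster reasoned that the methyl and isopropyl groups push electron density toward C1. It reasoned that the bromine withdraws density and makes C3 a strong electrophile. The forecaster expected the two alkyl groups on C1 to make the approach of the bromoketene harder, and it expected a barrier above that of a ketene pair lacking them. The forecaster argued that two cumulated double bonds traded for two new single bonds, an exocyclic enol ester double bond and a lactone carbonyl should release energy. It expected the four-membered ring and the quaternary centre to take back a part of that gain.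

The level is ωB97M-V/def2-TZVP//B3LYP-D3(BJ)/def2-SVP in the gas phase and the energies are given in electronic energy, unless something else is named; a barrier is counted from the separated molecules. For the climb to the saddle point, the calculation gives a barrier of 11.0 kcal/mol in electronic energy above the separated molecules at ωB97M-V/def2-TZVP//B3LYP-D3(BJ)/def2-SVP in the gas phase. The blind forecast of 24.0 kcal/mol for the barrier in electronic energy above the separated molecules at ωB97M-V/def2-TZVP//B3LYP-D3(BJ)/def2-SVP in the gas phase was 13.0 kcal/mol too high. Between the two ends of the step lies a -37.5 kcal/mol reaction energy in electronic energy between the separate, relaxed molecules of the two sides at ωB97M-V/def2-TZVP//B3LYP-D3(BJ)/def2-SVP in the gas phase. The blind forecast of -19.0 kcal/mol for the reaction energy in electronic energy between the separate, relaxed molecules of the two sides at ωB97M-V/def2-TZVP//B3LYP-D3(BJ)/def2-SVP in the gas phase was 18.5 kcal/mol too high.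

The two partners also form a complex, and this minimum offers a second starting point for the count. From it, the calculation finds a barrier of 15.0 kcal/mol in electronic energy above the complex of the two partners at ωB97M-V/def2-TZVP//B3LYP-D3(BJ)/def2-SVP in the gas phase.

The same geometries can also be rescored at other levels: with the saddle point and the minima on both sides kept as optimised at B3LYP-D3(BJ)/def2-SVP, the barrier in electronic energy above the separated molecules in the gas phase comes to 10.5 kcal/mol at B3LYP-D3(BJ)/def2-SVP, 9.0 kcal/mol at M06-2X/6-31G(d), 6.6 kcal/mol at PBE0-D3(BJ)/def2-SVP and 11.0 kcal/mol at ωB97M-V/def2-TZVP. Going from B3LYP-D3(BJ)/def2-SVP to M06-2X/6-31G(d)//B3LYP-D3(BJ)/def2-SVP, in electronic energy in the gas phase, lowers the barrier, counted from the separated molecules, by 1.5 kcal/mol. Likewise, going from B3LYP-D3(BJ)/def2-SVP to PBE0-D3(BJ)/def2-SVP//B3LYP-D3(BJ)/def2-SVP, in electronic energy in the gas phase, lowers the barrier, counted from the separated molecules, by 3.8 kcal/mol.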